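`C=N[C:7](N)([C:4]#N)[C-:5]=[NH2+:2]`

An amino group, an imine nitrogen capped by a methylene end, a cyano group attached through its carbon C4, and the carbon C5 all sit on C7 in the reaction `C=N[C:7](N)([C:4]#N)[C-:5]=[NH2+:2]>>C=N/[C:7](N)=[C:5](/[C:4]#N)[NH2:2]`. The class of this step gathers steps that start from one molecule, drawn from a public data set and recomputed alike, in each of which, as here, a carbon-carbon bond forms, a carbon-carbon bond breaks, a carbon-carbon single bond becomes a double bond and a carbon-nitrogen double bond becomes a single bond. Of a structure only the changing bonds, and which of them have an atom in common, decide on membership; 10 non-hydrogen atoms is the largest member's size. The reactant is one uncharged molecule with two formal charges, negative on C5 and positive on N2. C5 bears no hydrogen: its neighbours are C7 and N2, and it is joined to N2 by a double bond. N2 carries two hydrogens. C7 and C5 are directly bonded, and C4 stands one bond from C7 and two bonds from C5 in the reactant. The step is a shift of the cyano group from C7 to the neighbouring carbon C5. C7-C4 breaks and C5-C4 forms. C5-N2 drops to a single bond, and C5-C7 rises to a double bond. At the saddle point C4, C5 and C7 form a three-membered ring, with N2 outside it. The product carries no formal charge: new in it are the C5-C4 bond and the C5-C7 double bond, C5 now bears the cyano group and an amino group, and C7 bears an amino group and the imine nitrogen. Counted from the minimum at the reactant end of the path: electronic energies, gas phase, geometries from B3LYP-D3(BJ)/def2-SVP throughout. 19.4 kcal/mol at B3LYP-D3(BJ)/def2-SVP, 24.4 kcal/mol at ωB97M-V/def2-TZVP: this step's barrier moves by +5.0 kcal/mol between the two. Its class, 137 steps computed alike, has a median of +3.5 kcal/mol for that change, with eight of ten from +1.8 kcal/mol to +5.4 kcal/mol: this step lies inside that span. For a next step computed alike expect the barrier at ωB97M-V/def2-TZVP within 1.9 kcal/mol of its barrier at B3LYP-D3(BJ)/def2-SVP plus the class's median: in the class itself that held for eight of ten or more of the steps. 5.0 kcal/mol is this step's miss with nothing added, 1.5 kcal/mol its miss with the median added (19.4 kcal/mol gives 22.9 kcal/mol, against 24.4 kcal/mol at ωB97M-V/def2-TZVP); the second is within the allowance. The 137 steps counted include this step.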